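Start with what sits on the reacting atoms. In `COC(=O)[c:4]1nc[cH:9][n:1][n:3]1`, a six-membered ring with three nitrogens, C4 carries the methyl ester group and has N3 and the third ring nitrogen as neighbours. C9 carries a hydrogen and stands across the ring from C4, with N1 on one side of it and a ring carbon with its own hydrogen on the other. In `CO[C:6]#[CH:5]`, C6 carries the methoxy group through its oxygen, and C5 is the terminal alkyne carbon with its hydrogen. The whole step as drawn: `COC(=O)[c:4]1nc[cH:9][n:1][n:3]1.CO[C:6]#[CH:5]>>COC(=O)[c:4]1nc[cH:9][c:6](OC)[cH:5]1.[N:1]#[N:3]`. The step drawn here, read from left to right, is a Diels-Alder reaction of a triazine or pyridazine with an alkyne in which dinitrogen leaves in the same kinetic step. From the saddle point the path followed at this level leads down to the aromatic ring and dinitrogen and passes the bicyclic adduct's geometry without stopping at a minimum. The labels give the bond changes. On the alkyne side, C4-C5 forms and C9-C6 forms. On the ring side, C4-N3 breaks and N1-C9 breaks, which releases N3 and N1 as `[N:1]#[N:3]`, joined by the N3-N1 triple bond. The C5-C6 triple bond of the alkyne becomes a ring bond. The new ring in `COC(=O)[c:4]1[cH:5][c:6](OC)[cH:9]cn1` is a pyridine ring: C4 bears the ester group, C5 a hydrogen, C6 the methoxy group and C9 a hydrogen. Barriers from the separated molecules, in electronic energy, in the gas phase, on geometries optimised at B3LYP-D3(BJ)/def2-SVP. Between B3LYP/def2-SVP and B3LYP-D3(BJ)/def2-SVP this step's barrier moves by -8.0 kcal/mol: from 24.6 kcal/mol to 16.6 kcal/mol. In its class the 296 steps computed alike have a median move of -10.0 kcal/mol; between -11.9 kcal/mol and -8.5 kcal/mol fall eight of ten moves: this step lies over the upper end of that span. On a next step computed alike the B3LYP/def2-SVP barrier and the class's median together estimate the barrier that B3LYP-D3(BJ)/def2-SVP would give, allowance 1.9 kcal/mol: of the steps counted, eight of ten or more bear that out. With no median added, this step's two barriers, 24.6 kcal/mol and 16.6 kcal/mol, are 8.0 kcal/mol apart; the sum with the median is 14.6 kcal/mol, 2.0 kcal/mol the distance left: outside the allowance. This step is one of the 296 steps counted.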